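The question is what barrier and what reaction energy each level of theory gives for this step on one set of optimised geometries.

In `CC(=O)N[c:4]1o[cH:1][cH:8][cH:9]1`, C4 bears the nitrogen of the acetylamino group, C1 bears only hydrogen, and the ring oxygen stands between these two carbons; C8 and C9 complete the five-membered ring. In `C1COC([CH:7]=[O:5])O1`, C7 is the aldehyde carbon, O5 is its oxygen, and the dioxolane ring is the substituent on C7. The drawn product is `CC(=O)N[C@:4]12O[C@H:1]([CH:8]=[CH:9]1)[O:5][C@@H:7]2C1OCCO1`.

The step drawn here, read from left to right, is a hetero-Diels-Alder reaction of a diene with a heterodienophile.

Comparing the two sides, two bonds form: C4-C7 and C1-O5. In the drawing, C7-O5 drops to a single bond, C4-C9 and C8-C1 each drop to a single bond, and C9-C8 rises to a double bond. The ring oxygen stays bonded to C4 and C1, and C4 keeps its nitrogen. At the saddle point the reacting atoms form a ring of six atoms, and the transition state is endo.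

The saddle point and the minima on both sides were optimised at B3LYP-D3(BJ)/def2-SVP, and every other level below is a single point on those geometries. How high is the barrier at the geometry's own level, and what is the energy of the product against the separated molecules? What does each other level give, and what is its shift against the geometry's own level?

Unless the sentence names something else, read every energy as electronic energy at B3LYP-D3(BJ)/def2-SVP in the gas phase and every barrier as measured from the separated molecules. The climb to the saddle point comes out as a 19.4 kcal/mol barrier above the separated molecules, in electronic energy at B3LYP-D3(BJ)/def2-SVP in the gas phase. The two sides of the step are related by a reaction energy of 0.1 kcal/mol between the separate, relaxed molecules of the two sides, in electronic energy at B3LYP-D3(BJ)/def2-SVP in the gas phase.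

The other levels come here one functional after another, and within a functional one basis set after another. The first single point is B3LYP/6-31G(d). This single point yields a 29.3 kcal/mol barrier above the separated molecules, in electronic energy at B3LYP/6-31G(d)//B3LYP-D3(BJ)/def2-SVP in the gas phase. For the two sides it yields a reaction energy of 9.7 kcal/mol between the separate, relaxed molecules of the two sides, in electronic energy at B3LYP/6-31G(d)//B3LYP-D3(BJ)/def2-SVP in the gas phase. In electronic energy in the gas phase, the change from B3LYP-D3(BJ)/def2-SVP to B3LYP/6-31G(d)//B3LYP-D3(BJ)/def2-SVP raises the barrier, counted from the separated molecules, by 9.9 kcal/mol.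

Next stands ωB97X-D/def2-SVP. Here the calculation gives a 20.4 kcal/mol barrier above the separated molecules, in electronic energy at ωB97X-D/def2-SVP//B3LYP-D3(BJ)/def2-SVP in the gas phase. Its figure for the two sides is a reaction energy of -4.3 kcal/mol between the separate, relaxed molecules of the two sides, in electronic energy at ωB97X-D/def2-SVP//B3LYP-D3(BJ)/def2-SVP in the gas phase.

The last single point brings a 25.4 kcal/mol barrier above the separated molecules, in electronic energy at ωB97X-D/def2-TZVP//B3LYP-D3(BJ)/def2-SVP in the gas phase. The two sides come to a reaction energy of 2.3 kcal/mol between the separate, relaxed molecules of the two sides, in electronic energy at ωB97X-D/def2-TZVP//B3LYP-D3(BJ)/def2-SVP in the gas phase. In electronic energy in the gas phase, the change from B3LYP-D3(BJ)/def2-SVP to ωB97X-D/def2-TZVP//B3LYP-D3(BJ)/def2-SVP raises the barrier, counted from the separated molecules, by 6.0 kcal/mol. Outside that comparison, ωB97M-V/def2-TZVP, which benchmarks usually find more accurate, gives this step a barrier of 21.9 kcal/mol and a reaction energy of -2.8 kcal/mol on the same geometries. In electronic energy the step is therefore downhill, not uphill.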